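Notes to self: azide plus alkyne, one group changed. Drawn for the vinyl member, the reaction is `C=C[N:4]=[N+:6]=[N-:9].FC(F)(F)OC[C:1]#[CH:8]>>C=C[n:4]1[n:6][n:9][c:1](COC(F)(F)F)[cH:8]1`. The alkyne partner is `[CH:8]#[C:1]COC(F)(F)F`. C8 is its terminal carbon and still carries hydrogen, while C1 carries a methylene with a trifluoromethoxy group on it. The azide is `C=C[N:4]=[N+:6]=[N-:9]`, with a vinyl group on N4. In the other member the azide is `C[N:4]=[N+:6]=[N-:9]`, with a methyl group on N4 and nothing else altered. N6 stands in the middle of the azide, with N9 at its far end. N4-C8 forms, and N9-C1 forms. The product `C=C[n:4]1[cH:8][c:1](COC(F)(F)F)[n:9][n:6]1` holds a five-membered ring. The varied group therefore sits directly on an atom that takes on a new bond, and N9 lies across N6 from it.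

Questions to keep in view: what does trading methyl for vinyl do to the barrier? What happens at N4-C8, the bond on the changed atom? What happens at N9-C1, at the far end of the azide? Where does each member end up?

Unless something else is named, barriers are counted from the separated molecules and given in electronic energy, in the gas phase, at ωB97M-V/def2-TZVP//B3LYP-D3(BJ)/def2-SVP. On the barrier, from the methyl member to the vinyl member the barrier in electronic energy above the separated molecules at ωB97M-V/def2-TZVP//B3LYP-D3(BJ)/def2-SVP in the gas phase goes up by 1.3 kcal/mol, from 17.1 kcal/mol to 18.4 kcal/mol.

Now the transition states, one bond at a time. N4-C8 is the bond on the changed atom, and the optimised structures have N4-C8 at 2.15 Å at the transition state of the methyl member and N4-C8 at 2.18 Å at the transition state of the vinyl member. Next comes the bond at the far end of the azide: N9-C1 at the transition state of the vinyl member, 2.20 Å, is shorter than that bond at the transition state of the methyl member, 2.24 Å. Within each member, how do the two new bonds compare? N9-C1 at the transition state of the methyl member, 2.24 Å, is longer than N4-C8, 2.15 Å. For the other member, N4-C8 at the transition state of the vinyl member, 2.18 Å, and N9-C1, 2.20 Å, are about the same.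

Then there is the matter of how far each bond has come. The bond orders are of Wiberg's kind, in the IAO basis, at B3LYP-D3(BJ)/def2-SVP. In the calculation, at the transition state of the methyl member, N4-C8 and N9-C1 are about equally far along. Likewise, at the transition state of the vinyl member, N4-C8 and N9-C1 are about equally far along. Setting the pair side by side, the two members are about the same in the share of its change in bond order that N4-C8 has made and the share of its change in bond order that N9-C1 has made, all at the transition state. As for the place on the path, the transition state is early in both members.

Where does the step end? The reaction energy in electronic energy between the separate, relaxed molecules of the two sides at ωB97M-V/def2-TZVP//B3LYP-D3(BJ)/def2-SVP in the gas phase for the methyl member, -78.0 kcal/mol, is lower than that for the vinyl member, -74.7 kcal/mol.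

And the barriers from the geometry calculation? The barrier in electronic energy above the separated molecules at B3LYP-D3(BJ)/def2-SVP in the gas phase for the methyl member, 11.5 kcal/mol, and that for the vinyl member, 12.2 kcal/mol, are about the same.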